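`COC(=O)[C:6]1=[CH:4][C@@H:2]2[C@@](C)(F)C[C@H:9]1[O:1][C:7]2=O`

An ester group sits on C6, a fluorine and a methyl group share the carbon next to C2, and a methylene group stands next to C9: `COC(=O)[C:6]1=[CH:4][C@@H:2]2[C@@](C)(F)C[C@H:9]1[O:1][C:7]2=O>>COC(=O)[C:6]1=[CH:9]C[C@](C)(F)[CH:2]=[CH:4]1.O=[C:7]=[O:1]`.

The step drawn here, read from left to right, is a retro-Diels-Alder loss of carbon dioxide from the bicyclic adduct of a 2-pyrone and an alkene.

What is the reactant? It is one molecule with C2 and C9 as bridgeheads, each bearing one hydrogen, and three bridges of two atoms between them. One bridge is C4 and C6, joined by a double bond, with C4 bonded to C2 and C6 bonded to C9. Another is the carbon with the fluorine and the methyl group, bonded to C2, and the methylene group, bonded to C9. The third is a lactone link: C7, which carries a carbonyl oxygen and is bonded to C2, and O1, which is bonded to C9.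

Which bonds break? Two of them: C2-C7 and C9-O1. These are the two bonds that hold the lactone link to the bridgeheads.

What becomes of that link? O1-C7 rises to a double bond. C7 now bears two oxygens and nothing else, and the link ends as `O=C=O`.

What becomes of the six-membered carbon ring? C2-C4 rises to a double bond, C6-C9 rises to a double bond, and C4-C6 drops to a single bond. The new molecule `COC(=O)[C:6]1=[CH:9]C[C@](C)(F)[CH:2]=[CH:4]1` is a single ring with two double bonds, and C2 and C9 are now alkene carbons.

Both barriers count from the reactant at its lowest located minimum, at B3LYP-D3(BJ)/def2-SVP, with geometries and harmonic frequencies of that level, as an ideal gas at 298.15 K and 1 atm; in this class one molecule passes through the saddle point. A Gibbs free energy of activation adds to the electronic barrier the changes in zero-point energy, thermal enthalpy and, times minus the temperature, entropy. This step's barrier goes from 31.6 kcal/mol in electronic energy to 28.5 kcal/mol in free energy: by -3.1 kcal/mol. A lone molecule gives up neither its translation nor much of its rotation on the way up, so the entropy term stays small: -0.8 kcal/mol. Over 244 counted steps of the class: a median correction of -3.0 kcal/mol, -3.5 kcal/mol to -2.6 kcal/mol for four in five; this step's correction lies inside that range. The rule to carry over: electronic barrier less 3.0 kcal/mol gives the barrier in free energy, within 0.5 kcal/mol for at least four in five counted steps. Here: 31.6 kcal/mol less 3.0 kcal/mol leaves 28.6 kcal/mol, against 28.5 kcal/mol computed: 0.1 kcal/mol apart, inside the margin.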